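`C[C:9](C)=[S+:4][O-:5].COC[C:6](C(=O)OC)=[CH2:3]`

How does this sulfine add to the alkene, and how high is the climb on the way?

Two bonds have to be made, C9-C3 and O5-C6, in the reaction as drawn: `C[C:9](C)=[S+:4][O-:5].COC[C:6](C(=O)OC)=[CH2:3]>>COC[C@@:6]1(C(=O)OC)[O:5][S:4][C:9](C)(C)[CH2:3]1`. C9-S4 drops to a single bond, and C3-C6 drops to a single bond. As drawn, from left to right, this step is a 1,3-dipolar cycloaddition of a sulfine (a thiocarbonyl oxide) to an alkene.

Let us read the two partners slowly. On the left, C9 carries two methyl groups and a double bond to S4, and S4 carries O5. S4 bears the formal positive charge and O5 the formal negative charge. On the right, C3 is the methylene end of the alkene, and C6 carries a methoxymethyl group and a methyl ester group. C9 joins C3 and O5 joins C6, so the atoms C9, S4 and O5 of the sulfine and the atoms C3 and C6 of the alkene close a ring of five atoms. In the product the two methyl groups remain on C9, and the methoxymethyl and ester groups remain on C6. S4 stays bonded to both C9 and O5.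

That much the drawing tells us, and now we can walk the path from the reactant end. Unless something else is named, an energy here is an electronic energy at B3LYP-D3(BJ)/def2-SVP in the gas phase, and a barrier is counted from the complex of the two partners. Bond orders are Wiberg bond orders in the IAO basis and charges are IAO charges.

The atoms to watch are C9 and C3, and then O5 and C6. 25% into the stretch of the path in which the bonds change, the electronic energy at B3LYP-D3(BJ)/def2-SVP in the gas phase stands at 14.7 kcal/mol above the complex of the two partners; C9-C3 is 2.25 Å long (bond order 0.27), O5-C6 is 2.50 Å long (0.11).

Where does the transition state lie? The transition state lies at 37% of the stretch of the path in which the bonds change. Judged by how far the bond changes have come, the transition state is early.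

How high is that saddle point? The climb comes out as a 16.6 kcal/mol barrier in electronic energy above the complex of the two partners at B3LYP-D3(BJ)/def2-SVP in the gas phase. Beside it stands a 23.9 kcal/mol barrier in electronic energy above the complex of the two partners at ωB97M-V/def2-TZVP//B3LYP-D3(BJ)/def2-SVP in the gas phase.

Which of the two new bonds has come further at the transition state? C9-C3 is further along than O5-C6 at the transition state.

Do the two new bonds change together or one after the other? Along the path C9-C3 changes before O5-C6. In numbers, C9-C3 is half changed at 38% of the stretch of the path in which the bonds change, and O5-C6 is half changed at 67% of that stretch. The path has a single stage.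

Now look again at C9-C3 and O5-C6. 75% into the stretch of the path in which the bonds change, the electronic energy at B3LYP-D3(BJ)/def2-SVP in the gas phase stands at 1.9 kcal/mol above the complex of the two partners; C9-C3 is 1.59 Å long (bond order 0.92), O5-C6 is 1.96 Å long (0.57). At 75% of that stretch the path is not yet at its end: the energy there lies 27.5 kcal/mol above the minimum at the product end of the path. Across the step the calculation gives a reaction energy of -25.6 kcal/mol in electronic energy between the minima at the two ends of the path at B3LYP-D3(BJ)/def2-SVP in the gas phase.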